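`COC(=O)O[CH2:6][C:9](=O)[CH:8]=[N+:3]=[N-:4]`

Question: what has to happen to C6-C8, C6-C9 and C8-N3 in `COC(=O)O[CH2:6][C:9](=O)[CH:8]=[N+:3]=[N-:4]>>COC(=O)O[CH2:6][CH:8]=[C:9]=O.[N:3]#[N:4]`, and what does the calculation give for the barrier of this step? The step drawn here, read from left to right, is a Wolff rearrangement. C6-C8 has to be made, while C6-C9 and C8-N3 have to be broken. The reactant `COC(=O)O[CH2:6][C:9](=O)[CH:8]=[N+:3]=[N-:4]` is a diazo ketone with a methyl carbonate on its side chain. C9 is the ketone carbon, bonded to C6 and C8. C6 is a methylene carbon bearing the carbonate oxygen. C8 carries one hydrogen and the diazo group, whose N3 bears a formal positive charge and whose terminal N4 a formal negative charge. In the ketene `COC(=O)O[CH2:6][CH:8]=[C:9]=O`, C8 bears C6 and its hydrogen, C9-C8 rises to a double bond, and C9 now bears two double bonds, to C8 and to its oxygen. N3 and N4 leave as dinitrogen `N#N`, joined by a triple bond. Both barriers are electronic energies in the gas phase, counted from the reactant at its lowest located minimum, on geometries from B3LYP-D3(BJ)/def2-SVP. From B3LYP-D3(BJ)/def2-SVP to B3LYP-D3(BJ)/def2-TZVP this step's barrier goes from 45.8 kcal/mol to 40.6 kcal/mol: by -5.2 kcal/mol. That move has a median of -5.7 kcal/mol in its class (107 steps computed alike) and runs from -6.2 kcal/mol to -4.9 kcal/mol in eight of ten: this step lies inside that span. For a next step computed alike expect the barrier at B3LYP-D3(BJ)/def2-TZVP within 0.8 kcal/mol of its barrier at B3LYP-D3(BJ)/def2-SVP plus the class's median: it held in eight of ten or more of these steps. On this step itself the barrier at B3LYP-D3(BJ)/def2-SVP lies 5.2 kcal/mol from the one at B3LYP-D3(BJ)/def2-TZVP; the median added brings it to 40.1 kcal/mol, 0.5 kcal/mol away: within the allowance. This step is one of the 107 steps counted.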